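`[CH:8]#[N+:7][NH-:1].C[C:5](C=O)=[CH2:6]`

Two bonds have to be made here, C8-C6 and N1-C5, and none has to be broken outright: `[CH:8]#[N+:7][NH-:1].C[C:5](C=O)=[CH2:6]>>C[C@@:5]1(C=O)[NH:1][N:7]=[CH:8][CH2:6]1`. As drawn, from left to right, this step is a 1,3-dipolar cycloaddition of a nitrile imine to an alkene.

The nitrile imine `[CH:8]#[N+:7][NH-:1]` is a chain of three heavy atoms, with N7 in the middle. C8 at one end carries one hydrogen and is triple-bonded to N7, which holds the formal positive charge. N1 at the other end carries one hydrogen and the formal negative charge, and it is joined to N7 by a single bond as drawn. Neither end bears any group beyond its hydrogen.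

The alkene `[CH2:6]=[C:5](C)C=O` has its double bond between C5 and C6. C6 is a methylene end with two hydrogens. C5 is the substituted end and bears a methyl group and a formyl group. The carbon-oxygen double bond of that formyl group is the same on both sides of the arrow.

The two partners pair off like this: the carbon end of the chain, C8, goes onto the methylene end, C6, and the nitrogen end, N1, goes onto the substituted carbon, C5. In the same step, C8-N7 drops to a double bond and C6-C5 drops to a single bond. Every hydrogen stays on the atom that carried it. At the saddle point the reacting atoms form a ring of five atoms, and the formyl group's carbonyl is s-trans to the reacting C6-C5 double bond.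

The product `C[C@:5]1(C=O)[CH2:6][CH:8]=[N:7][NH:1]1` is a neutral five-membered ring holding both nitrogens, with no formal charges left on N7 or N1. C5 is now a stereocentre, bearing methyl, formyl, N1 and C6, drawn as one configuration.

Both barriers are electronic energies in the gas phase, counted from the complex of the two partners, on geometries from B3LYP-D3(BJ)/def2-SVP. From the separated molecules this step's barrier at B3LYP-D3(BJ)/def2-SVP reads 0.7 kcal/mol; they first bind to a complex 8.2 kcal/mol below them, and from that complex the barriers here are counted. One caution: in a basis of this size each partner borrows the other's basis functions once the two are close, which lowers the complex and the transition state by a few kcal/mol against the separated molecules (basis-set superposition). This step's barrier is 8.9 kcal/mol at B3LYP-D3(BJ)/def2-SVP and 9.0 kcal/mol at B3LYP-D3(BJ)/def2-TZVP: it moves by +0.1 kcal/mol. In its class, 285 steps computed alike, the same change comes to +0.7 kcal/mol in the median and to between +0.1 kcal/mol and +1.5 kcal/mol in eight of ten: this step lies at the lower edge of that span. For a next step of this class computed alike: add the class's median to the barrier at B3LYP-D3(BJ)/def2-SVP and allow for 0.8 kcal/mol: in eight of ten or more of these steps the sum lay that near the barrier at B3LYP-D3(BJ)/def2-TZVP. For this step the sum is 9.6 kcal/mol and the barrier at B3LYP-D3(BJ)/def2-TZVP 9.0 kcal/mol: 0.6 kcal/mol apart, within the allowance; with nothing added the two barriers lie 0.1 kcal/mol apart; this step is one of the 285 steps counted.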